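I begin with the ring in which the bonds change: at the saddle point the reacting atoms form a ring of five atoms. Which atoms are they? I write the step out as drawn: `Fc1ccccc1/[CH:2]=[S+:8]/[O-:4].FC(F)(F)[C:7]#[CH:1]>>Fc1ccccc1[C@@H:2]1[S:8][O:4][C:7](C(F)(F)F)=[CH:1]1`. As drawn, from left to right, this step is a 1,3-dipolar cycloaddition of a sulfine (a thiocarbonyl oxide) to an alkyne.

I read the left side. C2 carries the fluorophenyl ring and is drawn double to S8. S8 has a formal plus charge, and O4, attached to it, has a formal minus charge. On the alkyne, C7 carries the trifluoromethyl group and C1 carries the hydrogen. Now the right side. C2 is joined to C1, and O4 is joined to C7. So two bonds form: C2-C1 and O4-C7. The ring closes through C2, S8, O4, C7 and C1. C2-S8 drops to a single bond. C1-C7 is drawn triple on the left and double on the right. The formal charges are gone from the right side.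

That settles the bonds as drawn. Three questions stay open. How high is the barrier? What energy does the whole step carry? How far do those numbers differ from level to level?

I fix the geometries next. The saddle point and the minima on both sides were optimised at B3LYP-D3(BJ)/def2-SVP, in the gas phase. Every other level is a single point on those geometries.

Now I need an energy, and the convention comes with it: unless something else is named, an energy here is an electronic energy at B3LYP-D3(BJ)/def2-SVP in the gas phase, and a barrier is counted from the separated molecules. The calculation finds an 8.8 kcal/mol barrier in electronic energy above the separated molecules at B3LYP-D3(BJ)/def2-SVP in the gas phase. The whole step comes with a reaction energy in electronic energy between the separate, relaxed molecules of the two sides at B3LYP-D3(BJ)/def2-SVP in the gas phase that comes to -65.3 kcal/mol. I keep those two numbers as my reference.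

I turn to the single points. What barrier stands at the first of them? The step has a 16.1 kcal/mol barrier in electronic energy above the separated molecules at B3LYP/6-31G(d)//B3LYP-D3(BJ)/def2-SVP in the gas phase. Beside it I note a reaction energy in electronic energy between the separate, relaxed molecules of the two sides at B3LYP/6-31G(d)//B3LYP-D3(BJ)/def2-SVP in the gas phase that comes to -56.3 kcal/mol. Going from B3LYP-D3(BJ)/def2-SVP to B3LYP/6-31G(d)//B3LYP-D3(BJ)/def2-SVP, in electronic energy in the gas phase, raises the barrier, counted from the separated molecules, by 7.3 kcal/mol.

What does the saddle point cost at the next single point? I write down an 11.5 kcal/mol barrier in electronic energy above the separated molecules at M06-2X/6-31G(d)//B3LYP-D3(BJ)/def2-SVP in the gas phase. For the whole step I note a reaction energy in electronic energy between the separate, relaxed molecules of the two sides at M06-2X/6-31G(d)//B3LYP-D3(BJ)/def2-SVP in the gas phase that comes to -69.7 kcal/mol. Going from B3LYP-D3(BJ)/def2-SVP to M06-2X/6-31G(d)//B3LYP-D3(BJ)/def2-SVP, in electronic energy in the gas phase, raises the barrier, counted from the separated molecules, by 2.7 kcal/mol.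

Same two questions again, one at a time. The calculation has a 16.4 kcal/mol barrier in electronic energy above the separated molecules at B3LYP-D3(BJ)/def2-TZVP//B3LYP-D3(BJ)/def2-SVP in the gas phase. The step as a whole carries a reaction energy in electronic energy between the separate, relaxed molecules of the two sides at B3LYP-D3(BJ)/def2-TZVP//B3LYP-D3(BJ)/def2-SVP in the gas phase that comes to -47.0 kcal/mol. Going from B3LYP-D3(BJ)/def2-SVP to B3LYP-D3(BJ)/def2-TZVP//B3LYP-D3(BJ)/def2-SVP, in electronic energy in the gas phase, raises the barrier, counted from the separated molecules, by 7.6 kcal/mol.

One single point remains. It gives a 15.3 kcal/mol barrier in electronic energy above the separated molecules at ωB97X-D/6-311+G(d,p)//B3LYP-D3(BJ)/def2-SVP in the gas phase. I add a reaction energy in electronic energy between the separate, relaxed molecules of the two sides at ωB97X-D/6-311+G(d,p)//B3LYP-D3(BJ)/def2-SVP in the gas phase that comes to -63.3 kcal/mol. Going from B3LYP-D3(BJ)/def2-SVP to ωB97X-D/6-311+G(d,p)//B3LYP-D3(BJ)/def2-SVP, in electronic energy in the gas phase, raises the barrier, counted from the separated molecules, by 6.5 kcal/mol. Outside that comparison, ωB97M-V/def2-TZVP, which benchmarks usually find more accurate, gives this step a barrier of 17.8 kcal/mol and a reaction energy of -55.5 kcal/mol on the same geometries.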